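The question is which bonds have to be made and broken in `COC(=O)[C:2](/[CH:5]=[N:3]/c1ccccc1Cl)=[N+:4]=[N-:6]>>COC(=O)[c:2]1[cH:5][n:3](-c2ccccc2Cl)[n:6][n:4]1`, and what barrier belongs to this step. As drawn, from left to right, this step is a ring closure of an alpha-diazoimine to a 1,2,3-triazole.

N3-N6 is the one bond to be made, and it closes the ring. No bond is broken as drawn; the other changes are changes of bond order. N3-C5 and C2-N4 each drop to a single bond. C5-C2 rises to a double bond. N4 and N6 remain bonded to each other.

The reactant is built around C2, which carries three groups. One is a methyl ester, joined to C2 through its carbonyl carbon. The second is the diazo group: C2 is double-bonded to N4 and N4 to N6, with a formal positive charge on N4 and a formal negative charge on N6. The third is the imine: C5 bears one hydrogen and is double-bonded to N3, and N3 bears a phenyl ring with a chlorine on the ring carbon next to the point of attachment. The open chain therefore runs N6, N4, C2, C5, N3, and its two ends are the atoms that join.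

The product holds a new five-membered ring of C2, C5, N3, N6 and N4, drawn aromatic, and the formal charges on N4 and N6 are gone. N3 now bears the chlorophenyl ring and two ring bonds, C5 its hydrogen and C2 the ester group.

Both barriers are electronic energies in the gas phase, counted from the reactant at its lowest located minimum, on geometries from B3LYP-D3(BJ)/def2-SVP. At B3LYP-D3(BJ)/def2-SVP this step's barrier is 7.0 kcal/mol, at B3LYP-D3(BJ)/def2-TZVP 8.6 kcal/mol: a move by +1.6 kcal/mol. Eight of ten of the 64 steps of its class computed alike show a move between +0.4 kcal/mol and +1.3 kcal/mol, with a median of +1.0 kcal/mol: this step lies over the upper end of that span. For a next step of this class computed alike: add the class's median to the barrier at B3LYP-D3(BJ)/def2-SVP and allow for 0.6 kcal/mol: so near the sum came to the barrier at B3LYP-D3(BJ)/def2-TZVP in eight of ten or more of these steps. Tried on this step: 8.0 kcal/mol expected, 8.6 kcal/mol found at B3LYP-D3(BJ)/def2-TZVP: off by 0.6 kcal/mol, inside the allowance.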